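Student: When people quote "the barrier" of a step like this one, which number do they mean?

Tutor: Let us start from the drawing, `CO[C:2]([C:3](C)=[CH2:8])=[CH2:6].c1coc([CH:7]=[O:9])n1>>CO[C:2]1=[C:3](C)[CH2:8][O:9][C@H:7](c2ncco2)[CH2:6]1`. In one partner, C2 carries a methoxy group and C3 carries a methyl group. Each of these two atoms is double-bonded to a methylene end: C6 on C2, C8 on C3. In the other partner, C7 is an aldehyde carbon, double-bonded to O9 and attached to an oxazole ring. C6-C7 forms and C8-O9 forms. C2-C3 rises to a double bond, while C6-C2, C3-C8 and C7-O9 each drop to a single bond. At the transition state the reacting atoms form a ring of six atoms, and its shape is endo.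

As drawn, from left to right, this step is a hetero-Diels-Alder reaction of a diene with a heterodienophile.

So how high is that saddle point, counted from where, and in which kind of energy? Does the number stay put when the kind of energy changes? And when the method or the medium changes?

We need a convention before any number. Energies are given in electronic energy at ωB97M-V/def2-TZVP//B3LYP-D3(BJ)/def2-SVP in the gas phase and a barrier is counted from the separated molecules, unless something else is named. The calculation gives the step a barrier of 18.2 kcal/mol at ωB97M-V/def2-TZVP//B3LYP-D3(BJ)/def2-SVP in the gas phase, in electronic energy, above the separated molecules.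

Now go from one kind of energy to the next. Zero-point energy comes first, with a barrier of 19.7 kcal/mol at ωB97M-V/def2-TZVP//B3LYP-D3(BJ)/def2-SVP in the gas phase, in electronic energy with zero-point energy, above the separated molecules. Enthalpy comes next, with a barrier of 19.1 kcal/mol at ωB97M-V/def2-TZVP//B3LYP-D3(BJ)/def2-SVP in the gas phase, in enthalpy, above the separated molecules. Free energy brings a barrier of 33.0 kcal/mol at ωB97M-V/def2-TZVP//B3LYP-D3(BJ)/def2-SVP in the gas phase, in free energy (harmonic, 1 atm), above the separated molecules. Another treatment of the low modes brings a barrier of 33.7 kcal/mol at ωB97M-V/def2-TZVP//B3LYP-D3(BJ)/def2-SVP in the gas phase, in free energy (low modes after Grimme, 1 atm), above the separated molecules.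

Then there is the standard state. A standard state is the reference concentration of the dissolved species at which a free energy is quoted. For the harmonic treatment, the change of standard state leads to a barrier of 31.1 kcal/mol at ωB97M-V/def2-TZVP//B3LYP-D3(BJ)/def2-SVP in the gas phase, in free energy (harmonic, 1 M), above the separated molecules. With the other treatment of the low modes, the same change leads to a barrier of 31.8 kcal/mol at ωB97M-V/def2-TZVP//B3LYP-D3(BJ)/def2-SVP in the gas phase, in free energy (low modes after Grimme, 1 M), above the separated molecules.

Now keep the geometries and change the method. Level after level on the same structures (the saddle point and the minima on both sides, from B3LYP-D3(BJ)/def2-SVP), the barrier in electronic energy above the separated molecules in the gas phase reads 13.2 kcal/mol at B3LYP-D3(BJ)/def2-SVP, 22.1 kcal/mol at B3LYP/6-31G(d), 17.5 kcal/mol at ωB97X-D/6-311+G(d,p), 19.5 kcal/mol at ωB97X-D/def2-TZVP and 18.2 kcal/mol at ωB97M-V/def2-TZVP. Each of these can be set against the level of the geometry itself. Set against B3LYP-D3(BJ)/def2-SVP, B3LYP/6-31G(d)//B3LYP-D3(BJ)/def2-SVP raises the barrier, counted from the separated molecules, by 8.9 kcal/mol; both barriers are in electronic energy in the gas phase. Likewise, set against B3LYP-D3(BJ)/def2-SVP, ωB97X-D/6-311+G(d,p)//B3LYP-D3(BJ)/def2-SVP raises the barrier, counted from the separated molecules, by 4.3 kcal/mol; both barriers are in electronic energy in the gas phase. In the same way, set against B3LYP-D3(BJ)/def2-SVP, ωB97X-D/def2-TZVP//B3LYP-D3(BJ)/def2-SVP raises the barrier, counted from the separated molecules, by 6.3 kcal/mol; both barriers are in electronic energy in the gas phase.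

Last comes the medium, with two solvents, each in two continuum models. The barrier, counted from the separated molecules, moves by 0.2 kcal/mol on the way from the gas phase into a conductor-like polarizable continuum model of acetonitrile, at B3LYP-D3(BJ)/def2-SVP, in electronic energy: the two values count as about the same. Likewise, the barrier, counted from the separated molecules, moves by 0.3 kcal/mol on the way from the gas phase into the SMD (solvation model based on density) continuum model of acetonitrile, at B3LYP-D3(BJ)/def2-SVP, in electronic energy: the two values count as about the same. For the second solvent, the barrier, counted from the separated molecules, moves by 0.1 kcal/mol on the way from the gas phase into a conductor-like polarizable continuum model of toluene, at B3LYP-D3(BJ)/def2-SVP, in electronic energy: the two values count as about the same. Likewise, the barrier, counted from the separated molecules, moves by 0.1 kcal/mol on the way from the gas phase into the SMD (solvation model based on density) continuum model of toluene, at B3LYP-D3(BJ)/def2-SVP, in electronic energy: the two values count as about the same.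

Where does the step lead? This step has a -17.4 kcal/mol reaction energy at B3LYP-D3(BJ)/def2-SVP in the gas phase, in electronic energy, between the minima at the two ends of the path. It also has a -20.6 kcal/mol reaction energy at ωB97M-V/def2-TZVP//B3LYP-D3(BJ)/def2-SVP in the gas phase, in electronic energy, between the minima at the two ends of the path.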